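In `[CH2:6]=[CH:1]O[Si](C)(C)C` the double bond C6-C1 carries a trimethylsilyloxy group on C1, while C6 is a plain methylene end. In `C[C:4](=[O:2])[O:8][OH:10]` the oxygen O10 is bonded to H10 and to O8, and O8 is bonded to the acyl carbon C4, which also bears a methyl group and the carbonyl oxygen O2.

Which bonds must change? C6-O10 forms and C1-O10 forms, giving the epoxide `C[Si](C)(C)O[C@H:1]1[CH2:6][O:10]1`. O10-O8 breaks, O10-H10 breaks, and H10-O2 forms, leaving `CC(=O)O`.

How high should the climb be? The forecaster reasoned that the silyloxy group on C1 should feed electron density into the double bond. It reasoned that an electrophilic O10 should then meet an easier passage than with an unsubstituted alkene. The methyl group on C4 was expected to weaken the peracid only slightly. For the reaction energy, the forecaster argued that a weak oxygen-oxygen bond and a pi bond would be traded for two carbon-oxygen bonds and a carboxylic acid. It thought that the small ring would offset only part of that release.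

A convention comes before any number: energies are given in electronic energy at ωB97M-V/def2-TZVP//B3LYP-D3(BJ)/def2-SVP in the gas phase, unless something else is named, and a barrier is counted from the separated molecules. The saddle point then stands as a 19.6 kcal/mol barrier in electronic energy above the separated molecules at ωB97M-V/def2-TZVP//B3LYP-D3(BJ)/def2-SVP in the gas phase. On the height of the climb, the blind forecast of 12.0 kcal/mol for the barrier in electronic energy above the separated molecules at ωB97M-V/def2-TZVP//B3LYP-D3(BJ)/def2-SVP in the gas phase came out 7.6 kcal/mol too low. The blind forecast of -55.0 kcal/mol for the reaction energy in electronic energy between the separate, relaxed molecules of the two sides at ωB97M-V/def2-TZVP//B3LYP-D3(BJ)/def2-SVP in the gas phase came out 3.2 kcal/mol too low.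

What do the other kinds of energy make of this saddle point? Going from electronic energy to electronic energy with zero-point energy at B3LYP-D3(BJ)/def2-SVP in the gas phase moves the barrier, counted from the separated molecules, by 0.2 kcal/mol, which counts as about the same. Going from electronic energy to enthalpy at B3LYP-D3(BJ)/def2-SVP in the gas phase moves the barrier, counted from the separated molecules, by 0.0 kcal/mol, which counts as about the same. For the free energy, going from electronic energy to free energy (harmonic, 1 atm) at B3LYP-D3(BJ)/def2-SVP in the gas phase raises the barrier, counted from the separated molecules, by 12.0 kcal/mol.

In the treatment of low modes after Grimme, each vibration's entropy is placed between that of a harmonic oscillator and that of a free rotor, nearer the rotor the softer the vibration, while zero-point energy and enthalpy stay harmonic. With it, going from electronic energy to free energy (low modes after Grimme, 1 atm) at B3LYP-D3(BJ)/def2-SVP in the gas phase raises the barrier, counted from the separated molecules, by 13.3 kcal/mol. At the other standard state the calculation arrives at a 31.0 kcal/mol barrier in free energy (low modes after Grimme, 1 M) above the separated molecules at ωB97M-V/def2-TZVP//B3LYP-D3(BJ)/def2-SVP in the gas phase.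

What do other levels say? On the geometries optimised at B3LYP-D3(BJ)/def2-SVP, the saddle point's and those of the minima on both sides, the barrier in electronic energy above the separated molecules in the gas phase comes to 6.2 kcal/mol at B3LYP-D3(BJ)/def2-SVP, 5.0 kcal/mol at B3LYP-D3(BJ)/6-31G(d), 23.1 kcal/mol at M06-2X/def2-TZVP and 19.6 kcal/mol at ωB97M-V/def2-TZVP. Against the geometry's own level, in electronic energy in the gas phase, the change from B3LYP-D3(BJ)/def2-SVP to M06-2X/def2-TZVP//B3LYP-D3(BJ)/def2-SVP raises the barrier, counted from the separated molecules, by 16.9 kcal/mol.

The media come at the end. Going from the gas phase to the SMD (solvation model based on density) continuum model of toluene at B3LYP-D3(BJ)/def2-SVP, in electronic energy, moves the barrier, counted from the separated molecules, by 0.8 kcal/mol, which counts as about the same. Going from the gas phase to the SMD (solvation model based on density) continuum model of acetonitrile at B3LYP-D3(BJ)/def2-SVP, in electronic energy, raises the barrier, counted from the separated molecules, by 1.1 kcal/mol.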